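Methoxycarbonyl member, then acetoxy member: `O=C1CC[N+:3](=[CH2:5])[N-:9]1.COC(=O)[CH:7]=[CH2:4]>>COC(=O)[C@@H:7]1[N:9]2C(=O)CC[N:3]2[CH2:5][CH2:4]1` and `O=C1CC[N+:3](=[CH2:5])[N-:9]1.CC(=O)O[CH:7]=[CH2:4]>>CC(=O)O[C@@H:7]1[N:9]2C(=O)CC[N:3]2[CH2:5][CH2:4]1`.

The pair shown is made of two reactions of a single class: each time, from left to right as drawn, a 1,3-dipolar cycloaddition of an azomethine imine to an alkene.

One change between the two: the group on C7 is a methoxycarbonyl group in the methoxycarbonyl member and an acetoxy group in the acetoxy member. The methoxycarbonyl group is attached to C7 through its carbonyl carbon, the acetoxy group through its single-bonded oxygen.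

Left-hand side, both members: the azomethine imine is a five-membered ring with N3 and N9 bonded to each other. N3 carries the positive charge and a double bond to the outer methylene carbon C5; N9 carries the negative charge and is bonded to the ring carbonyl carbon. Its partner is an alkene with the double bond C4-C7, where C4 is the unsubstituted methylene end.

Right-hand side, both members: one bicyclic molecule. A new five-membered ring runs N3, C5, C4, C7, N9 and shares the N3-N9 bond with the original ring. Two bonds form: C5-C4 and N9-C7. C5-N3 drops to a single bond, C4-C7 drops to a single bond, and both formal charges are gone.

On each side the changed group sits directly on C7, one of the atoms whose bonds change.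

Either member's reaction energy is a difference between the separate, relaxed molecules of the two sides: right-hand side less left-hand side; which member has the lower, that is the more negative, reaction energy is said only for differences above 1.0 kcal/mol; neither the kind of energy nor the medium changes: each number is an electronic reaction energy in the gas phase; the four numbers rest on the structures optimised at B3LYP-D3(BJ)/def2-SVP.

Taken at M06-2X/def2-TZVP, the reaction energy is -40.7 kcal/mol in the methoxycarbonyl member's case and -43.9 kcal/mol in the acetoxy member's: a difference of 3.2 kcal/mol, and the acetoxy member lies lower.

For the reaction energy at ωB97M-V/def2-TZVP the calculation returns -43.9 kcal/mol for the methoxycarbonyl member and -47.7 kcal/mol for the acetoxy member; the acetoxy member's reaction energy is the lower of the two, by 3.8 kcal/mol.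

Run the acetoxy member's reaction forwards and the methoxycarbonyl member's backwards, on paper: the energy of that exchange is the acetoxy member's reaction energy less the methoxycarbonyl member's.

The methoxycarbonyl member's reaction energy shifts by -3.2 kcal/mol between M06-2X/def2-TZVP and ωB97M-V/def2-TZVP; the acetoxy member's shifts by -3.8 kcal/mol; with its sign, the difference is -3.2 kcal/mol before and -3.8 kcal/mol after the change, 0.6 kcal/mol apart.

Within the class (288 counted pairs from 303 reactions), the median sizes are 2.9 kcal/mol for the shift of a reaction energy and 0.2 kcal/mol for the change of a difference; in eight pairs out of ten the change stays at 0.5 kcal/mol or less; ranking is possible at M06-2X/def2-TZVP for 196 pairs: at ωB97M-V/def2-TZVP the ranking comes out the same in 187, opposite in none, too close to call in 9; this pair is one of the pairs counted for the class.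

Looking ahead to the next pair of this class, the difference at ωB97M-V/def2-TZVP can be put equal to the one at M06-2X/def2-TZVP, a rule that is off by 0.5 kcal/mol or less eight times out of ten; the ranking is kept in 187 of 196 ranked pairs; for a single reaction energy the median shift is 2.9 kcal/mol: at least twice a difference's 0.2 kcal/mol; the accuracy of either level is not what these counts test.

Carried over unchanged, this pair's difference would be off by 0.6 kcal/mol, outside the 0.5 kcal/mol allowed; the acetoxy member stays the lower member, at M06-2X/def2-TZVP and at ωB97M-V/def2-TZVP.

How often such an estimate holds was counted on some computed cases of the class; for further cases it may hold less often.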